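Take the reaction as drawn and look at what sits at the reacting atoms: `COC[CH2:4][OH:7].C[C:1](C)=[N:5]CC#N>>COC[CH:4]=[O:7].C[CH:1](C)[NH:5]CC#N`. The step drawn here, read from left to right, is an uncatalysed transfer of two hydrogens from an alcohol to an imine. What do you see at the alcohol? C4 bears O7, two hydrogens, H4 among them, and a methylene group that carries the methoxy group, while O7 bears H7. And at the imine? C1 is double-bonded to N5 and bears two methyl groups, and N5 bears a methylene group that carries the cyano group. Which bonds change, then? You can read them off the labels. H4-C4 breaks and H4-C1 forms, which hands H4 from carbon to carbon. O7-H7 breaks and H7-N5 forms, which hands H7 from oxygen to nitrogen. C4-O7 rises to a double bond, and C1-N5 drops to a single bond. What do you have on the right? An aldehyde, whose C4 now bears one hydrogen, and a secondary amine, with C1 now bearing the former H4 and N5 now bearing the former H7. The geometries come from B3LYP-D3(BJ)/def2-SVP; the barriers, electronic energies in the gas phase, count from the separated molecules. 19.3 kcal/mol at B3LYP-D3(BJ)/def2-SVP, 25.9 kcal/mol at B3LYP-D3(BJ)/def2-TZVP: this step's barrier moves by +6.6 kcal/mol between the two. Computed alike, 188 steps of its class show a median move of +5.7 kcal/mol; the middle eight tenths reach from +4.9 kcal/mol to +6.7 kcal/mol: this step lies inside that span. Take what B3LYP-D3(BJ)/def2-SVP gives for the barrier of a next step computed alike, add the class's median, and the result estimates the B3LYP-D3(BJ)/def2-TZVP barrier within an allowance of 1.0 kcal/mol: in eight of ten cases or more a counted step stayed within the allowance. This step's own barriers, 19.3 kcal/mol at B3LYP-D3(BJ)/def2-SVP and 25.9 kcal/mol at B3LYP-D3(BJ)/def2-TZVP, differ by 6.6 kcal/mol; the sum with the median, 25.0 kcal/mol, is 0.9 kcal/mol off, within the allowance. None of the 188 steps counted is this step.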